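`[N-:3]=[N+:5]=[O:1].CC(C)/[CH:2]=[CH:4]\C`

O1-C2 and N3-C4 are the two bonds to be made in `[N-:3]=[N+:5]=[O:1].CC(C)/[CH:2]=[CH:4]\C>>CC(C)[C@H:2]1[O:1][N:5]=[N:3][C@H:4]1C`. As drawn, from left to right, this step is a 1,3-dipolar cycloaddition of nitrous oxide to an alkene. Nitrous oxide is an open chain of three atoms with N5 at its centre, N3 carrying the formal negative charge and N5 the formal positive charge. The alkene has a cis double bond between C2 and C4; C2 bears an isopropyl group, C4 a methyl group, and each one hydrogen. O1-C2 ties the oxygen end of the chain to the isopropyl-bearing carbon, N3-C4 its nitrogen end to the methyl-bearing carbon. No bond breaks as drawn: O1-N5 drops to a single bond, and C2-C4 drops to a single bond. New in the product is a five-membered ring free of formal charges, with C2 and C4 as stereocentres. In this class two molecules meet at the saddle point; level, geometries and harmonic frequencies: B3LYP-D3(BJ)/def2-SVP, gas phase; both barriers count from the separated molecules. No vibration is ever at rest; what all of them keep at absolute zero is the zero-point energy, and its change enters the barrier. This step has an electronic barrier of 22.4 kcal/mol; with zero-point energy it stands at 23.6 kcal/mol: a correction of +1.2 kcal/mol. 284 steps counted for the class: a median correction of +1.0 kcal/mol, four in five between +0.7 kcal/mol and +1.2 kcal/mol; this step's correction lies at the upper end of that range. Adding 1.0 kcal/mol to the electronic barrier of each of these steps gave the one with zero-point energy to within 0.3 kcal/mol in at least four cases in five: the margin to keep. Checked on this step itself: 23.4 kcal/mol from the rule, 23.6 kcal/mol from the calculation, a distance of 0.2 kcal/mol, inside the margin.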